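`CC(C)(C)[C:5]1=[C:9](c2ccncc2)[C:8](=[O:4])[C:3](=[O:2])[O:7]1`

Two bonds have to break, O7-C3 and C3-C8, and then C3 departs with O2 as carbon monoxide, `[C-:3]#[O+:2]`, with C3-O2 rising to a triple bond. What stays behind must rearrange: O7-C5 rises to a double bond, C9-C5 drops to a single bond and C8-C9 rises to a double bond. Each reactant is a five-membered ring, and the step opens it.

The two reactants, the 4-pyridyl member `CC(C)(C)[C:5]1=[C:9](c2ccncc2)[C:8](=[O:4])[C:3](=[O:2])[O:7]1` and the acetyl member `CC(=O)[C:9]1=[C:5](C(C)(C)C)[O:7][C:3](=[O:2])[C:8]1=[O:4]`, differ in one group, the one on C9. That position deserves care. C9 is itself a reacting atom, with two of its bonds changing order, and it is bonded to C8, an atom that gives up its bond to C3. O7-C3 is reached from C9 by way of C5 and O7. What does the exchange do to the barrier? What happens at C3-C8, and then at O7-C3? And where does the step end?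

Any barrier needs its terms stated: the level is ωB97M-V/def2-TZVP//B3LYP-D3(BJ)/def2-SVP in the gas phase and the energies are given in electronic energy, unless something else is named; a barrier is counted from the reactant at its lowest located minimum. With those terms fixed, what does the exchange on C9 do? Going from the acetyl member to the 4-pyridyl member raises the barrier in electronic energy above the reactant at its lowest located minimum at ωB97M-V/def2-TZVP//B3LYP-D3(BJ)/def2-SVP in the gas phase by 2.0 kcal/mol, from 31.7 kcal/mol to 33.7 kcal/mol.

A sceptic next wants to look at the saddle point of each member, and the measure of bond change has to be named for that: bond orders are Wiberg bond orders in the IAO basis, at B3LYP-D3(BJ)/def2-SVP. Where on the path does the saddle point stand? The transition state is late in both members. The bond to ask about now is C3-C8, attached to the neighbour of C9, and then O7-C3. Do the members part on either of them, or on the evenness of the two breaking bonds? The two members are about the same in the mean share of their change in bond order that the two breaking bonds have made, the share of its change in bond order that O7-C3 has made, the share of its change in bond order that C3-C8 has made and the synchronicity, all at the transition state. Within the acetyl member, which of the two has come further? At the transition state of the acetyl member, C3-C8 is less advanced than O7-C3.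

The step ends in carbon monoxide and an open chain, `CC(C)(C)C(=O)C(=C=O)c1ccncc1` for one member and `CC(=O)C(=C=O)C(=O)C(C)(C)C` for the other. How do the two ends compare in energy? The reaction energy in electronic energy between the separate, relaxed molecules of the two sides at ωB97M-V/def2-TZVP//B3LYP-D3(BJ)/def2-SVP in the gas phase for the 4-pyridyl member, 16.0 kcal/mol, is higher than that for the acetyl member, 12.4 kcal/mol.

One check remains for a sceptic: the barriers at the level of the geometries themselves. The barrier in electronic energy above the reactant at its lowest located minimum at B3LYP-D3(BJ)/def2-SVP in the gas phase for the acetyl member, 33.2 kcal/mol, and that for the 4-pyridyl member, 34.0 kcal/mol, are about the same.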